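In `C=[C:4]1C[CH:5]1/[CH:2]=[N:6]/C>>C=[C:4]1C[CH:5]=[CH:2][N:6]1C`, the bond to be made is C4-N6 and the bond to be broken is C5-C4. In this step, as in every member of its class, a carbon-nitrogen bond forms, a carbon-carbon bond breaks, a carbon-carbon single bond becomes a double bond and a carbon-nitrogen double bond becomes a single bond; the members are steps that start from one molecule, all from a public data set and recomputed here. The class takes in which changing bonds share an atom and leaves out all else in a structure; in size the members go up to 10 non-hydrogen atoms.

What is the starting molecule? It holds a three-membered carbon ring made of C4, C5 and one methylene carbon. C4 carries an exocyclic methylene group through a carbon-carbon double bond. C5 carries one hydrogen and the imine carbon C2 as its substituent.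

What sits at the other reacting atoms? C2 bears one hydrogen and a double bond to N6. N6 bears a methyl group and, as drawn, stands apart from C4 in the reactant.

What becomes of the bonds between these atoms? C5-C2 rises to a double bond, and C2-N6 drops to a single bond. Losing C5-C4 opens the three-membered ring. At the saddle point C4, C5, C2 and N6 form a ring of four atoms.

What is new in the product? The molecule `C=[C:4]1C[CH:5]=[CH:2][N:6]1C` has a five-membered ring, closed by the new bond C4-N6. N6 now bears three carbons, and C5 and C2 each bear one hydrogen on the new double bond.

The two barriers are taken from the minimum at the reactant end of the path; one level serves throughout, B3LYP-D3(BJ)/def2-SVP in the gas phase, for geometries and harmonic frequencies too; in this class one molecule passes through the saddle point. At absolute zero the vibrations still hold energy, the zero-point energy; its change up to the saddle point corrects the electronic barrier. This step's barrier is 52.4 kcal/mol in electronic energy and 50.1 kcal/mol with zero-point energy: a correction of -2.3 kcal/mol. Four in five of 281 counted steps of the class show a correction from -3.2 kcal/mol to -1.4 kcal/mol, median -2.1 kcal/mol; this step's correction lies inside that range. The rule to carry over: electronic barrier less 2.1 kcal/mol gives the barrier with zero-point energy, within 1.1 kcal/mol for at least four in five counted steps. On this step the rule predicts 50.3 kcal/mol, the calculation finds 50.1 kcal/mol, 0.2 kcal/mol away, inside the margin.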